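I start at the reactant end, with every bond as drawn. The step is `CC[CH2:6][C:2]1([N+:3](=[O:9])[O-:7])CCCCC1>>CC[CH:6]=[C:2]1CCCCC1.[N:3](=[O:9])[OH:7]`. The step drawn here, read from left to right, is a five-centre loss of nitrous acid from a nitroalkane.

I read the left side. The reactant is `CC[CH2:6][C:2]1([N+:3](=[O:9])[O-:7])CCCCC1`. The ring has six carbons. C2 is one of them, and it carries the nitro group through N3. O7 and O9 are the two oxygens on N3. C2 also carries the three-carbon chain, and C6 is the chain carbon bonded to C2. H6 is a hydrogen on C6.

Now the right side. `CC[CH:6]=[C:2]1CCCCC1` keeps the ring and the chain, and C6 and C2 are joined by a double bond. `[N:3](=[O:9])[OH:7]` holds N3, O7, O9 and H6, with the former H6 on O7.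

So I can write down the bond changes. H6-C6 breaks. C2-N3 breaks. H6-O7 forms. C6-C2 rises to a double bond. Two bonds break and one forms. H6 travels from C6 to O7, and N3 leaves C2 with both oxygens.

Those are the drawn facts. What I need next is a path, and I walk it from this end. Unless something else is named, an energy here is an electronic energy at B3LYP-D3(BJ)/def2-SVP in the gas phase and a barrier is counted from the minimum at the reactant end of the path. Charges are IAO charges and bond orders are Wiberg bond orders in the IAO basis.

I take a point on the climb and read C2-N3 there. 25% into the stretch of the path in which the bonds change, the electronic energy at B3LYP-D3(BJ)/def2-SVP in the gas phase stands at 17.7 kcal/mol above the minimum at the reactant end of the path; H6-O7 is 2.07 Å long (bond order 0.03), H6-C6 is 1.10 Å long (0.90), C2-N3 is 1.92 Å long (0.60).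

Where does the transition state lie? The transition state is reached at 81% of the stretch of the path in which the bonds change.

How high is it? The climb comes out as a 43.1 kcal/mol barrier at B3LYP-D3(BJ)/def2-SVP in the gas phase, in electronic energy, above the minimum at the reactant end of the path. Beside it I set a 46.0 kcal/mol barrier at ωB97M-V/def2-TZVP//B3LYP-D3(BJ)/def2-SVP in the gas phase, in electronic energy, above the minimum at the reactant end of the path.

How far have the three bonds moved at that saddle point? The three forming and breaking bonds have made 62% of their change in bond order at the transition state, on average: by that measure (under 40% early, over 60% late) it is late; where it lies on the way, in per cent of the stretch, is another measure.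

Which stands further on there, C2-N3 or H6-O7? C2-N3 is further along than H6-O7 at the transition state.

Do H6-C6 and H6-O7 change together or one after the other? Along the path H6-C6 and H6-O7 change together.

I go on to the other side of the saddle point. H6 is the atom I look at now, on its way from C6 to O7. 97% into the stretch of the path in which the bonds change, the electronic energy at B3LYP-D3(BJ)/def2-SVP in the gas phase stands at 33.0 kcal/mol above the minimum at the reactant end of the path; H6-O7 is 1.00 Å long (bond order 0.73), H6-C6 is 1.78 Å long (0.09), C2-N3 is 2.38 Å long (0.05). The path goes on beyond the point at 97% of that stretch: the energy there is still 15.3 kcal/mol above the minimum at the product end of the path. The calculation gives a 17.7 kcal/mol reaction energy at B3LYP-D3(BJ)/def2-SVP in the gas phase, in electronic energy, between the minima at the two ends of the path.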